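The bonds to be made and broken can be named by label straight from the reaction: `C[C:1]1=[C:2](C(=O)C(F)(F)F)[O:3][C:4](=[O:7])[C:5]1=[O:6]>>C[C:1]([C:2](C(=O)C(F)(F)F)=[O:3])=[C:5]=[O:6].[C-:4]#[O+:7]`. What has to break? O3-C4 and C4-C5, two bonds of the ring, both of them at C4. What has to form between atoms that start apart? Nothing: every other change is a change of order along a bond that already exists.

Now walk round the ring with me. You have a five-membered ring of C1, C2, O3, C4 and C5. C1 carries the methyl group, C2 carries the trifluoroacetyl group, and the ring oxygen O3 links C2 to C4. C4 bears the carbonyl oxygen O7, C5 bears the carbonyl oxygen O6, and C5 is joined to C1.

Count the bonds at C4 as a check: in the ring it has O3, C5 and its double bond to O7; in the product it has O7 alone. What is that product? Carbon monoxide, the small molecule on the right. C4-O7 is drawn double in the ring and triple in carbon monoxide.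

What becomes of the atoms that stay? O3 has lost its bond to C4, and O3-C2 rises to a double bond. C1-C2 drops to a single bond. C5 has lost its bond to C4 as well, and C5-C1 rises to a double bond. C5 keeps O6, drawn double on both sides, so C1, C5 and O6 make up a ketene. The methyl group and the trifluoroacetyl group come through as drawn, still on C1 and C2, so the open chain holds two adjacent ketone carbonyls beside the ketene carbon C1. One ring goes in; an open-chain ketene and carbon monoxide come out.

How high is the barrier to all this? Energies are electronic, at B3LYP-D3(BJ)/def2-SVP; the barrier is counted from the minimum at the reactant end of the path; each number in a solvent rests on single points at the gas-phase geometries and is set against the gas phase; 0.5 kcal/mol or less counts as about the same. The calculation finds a barrier of 32.0 kcal/mol in the gas phase. The conductor-like model raises the barrier by 2.6 kcal/mol in acetonitrile and raises it by 1.4 kcal/mol in toluene. SMD raises the barrier by 4.0 kcal/mol in acetonitrile and raises it by 2.5 kcal/mol in toluene. Between the conductor-like model and SMD the barrier differs most for acetonitrile: by 1.4 kcal/mol, SMD's being the higher. The charges are IAO charges. The labelled atoms are the ring atoms C1, C2, O3, C4 and C5 and the carbonyl oxygens O6 on C5 and O7 on C4; at them O3-C4 and C4-C5 break, while O3-C2, C4-O7, C5-C1 and C1-C2 change their order, and C5-O6 changes only in its computed order. At the transition state the labelled atoms bear about as much charge, signs aside, as at the reactant end of the path. Take 100 steps computed alike whose labelled atoms bear about as much charge, signs aside, at the transition state: acetonitrile in the conductor-like model lowers the barrier in 48 of them, leaves it about the same in 35 and raises it in 17; this step is among the 17 with the higher barrier; in SMD acetonitrile raises this step's barrier.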